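Notes to self on `C=[CH:3]/[C:1](N)=[CH:2]\N>>C=[C:3]1[CH:2](N)[CH:1]1N`. What sits where in the reactant `C=[CH:3]/[C:1](N)=[CH:2]\N`: C3 carries H3 and is the inner carbon of a terminal vinyl group; it is bonded to C1. C1 bears an amino group and is double-bonded to C2. C2 bears the second amino group and one hydrogen. So both carbons of the C1-C2 double bond have a nitrogen on them, and C3 sits next door with its own double bond to the terminal methylene carbon.

In the product `C=[C:3]1[CH:2](N)[CH:1]1N`, C1, C2 and C3 make a three-membered ring, and the methylene carbon stays double-bonded to C3, outside the ring. Reading the two drawings side by side: C1-H3 forms, C2-C3 forms, C3-H3 breaks. C1-C2 drops to a single bond. The reacting atoms C1, C2, C3 and H3 form a ring of four atoms at the saddle point.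

What would one guess from the drawings alone? The forecaster pictured two events sharing one transition state, a hydrogen shift between neighbouring carbons and a ring closure. The forecaster reasoned that both should be costly, since the hydrogen would have to bridge two carbons and the small ring would weigh on the transition state. It reasoned that the two amino groups would help only a little, so the barrier was expected to lie above that of ordinary pericyclic steps. On geometry, the forecaster argued that the ring could close only once the hydrogen had largely left C3. The breaking bond to hydrogen should therefore be stretched toward a symmetric bridge, while the new carbon-carbon contact was expected to be still long. The forecaster concluded that C3-H3 would be the more advanced of the two in bond order.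

Now the saddle point itself. The calculation gives C1-H3 at 1.27 Å and C2-C3 at 2.52 Å and C3-H3 at 1.32 Å at the transition state. On the breaking bond: the forecast of 1.40 Å for C3-H3 was 0.08 Å too long, which counts as a hit. On the ring-closing contact: the forecast of 2.05 Å for C2-C3 was 0.47 Å too short.

For how far each bond has come I need a convention: charges are IAO charges and bond orders are Wiberg bond orders in the IAO basis, at B3LYP-D3(BJ)/def2-SVP on the data set's geometries. The calculation gives a C3-H3 bond order of 0.44 at the transition state and a C1-H3 bond order of 0.41. For the ring closure, the bond order of C2-C3 at the transition state, 0.24, is smaller than that of C1-H3, 0.41. In shares of the whole change: C3-H3 has made 53% of its change in bond order at the transition state, C1-H3 has made 45% of its change in bond order, and C2-C3 has made 24% of its change in bond order. On the hydrogen's old bond against the ring bond: the blind forecast that C3-H3 would be further along than C2-C3 at the transition state holds: at the transition state, C3-H3 is further along than C2-C3. The same holds for the hydrogen's new bond: at the transition state, C1-H3 is further along than C2-C3. The former double bond shows a C1-C2 bond order of 1.42 at the transition state. Over all, the three forming and breaking bonds have made 41% of their change in bond order on average, and the transition state is central.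

Which kind of hydrogen is this at the saddle point? The charges come out as 0.30 e on H3 at the transition state and -0.26 e on C3.

Then the energies. Convention: energies are given in electronic energy at B3LYP-D3/TZVP in the gas phase, unless something else is named, and a barrier is counted from the reactant as the data set optimised it on its own. The saddle point and the energies, at B3LYP-D3/TZVP, come from the RGD1 data set, which assigned the saddle point to this reaction with a trained classifier and reports no path followed from it at a DFT level; ours, on the data set's geometries, are the bond orders and charges, at B3LYP-D3(BJ)/def2-SVP. How high is the climb? The calculation gives a barrier in electronic energy at B3LYP-D3/TZVP in the gas phase (above the reactant as the data set optimised it on its own) that comes to 92.8 kcal/mol. On that number: the blind forecast of 66.0 kcal/mol for the barrier in electronic energy at B3LYP-D3/TZVP in the gas phase (above the reactant as the data set optimised it on its own) was 26.8 kcal/mol too low. Comparing the two sides, the calculation gives a 29.3 kcal/mol reaction energy in electronic energy at B3LYP-D3/TZVP in the gas phase (between the molecules of the two sides, each as the data set optimised it on its own). For the way back, ring opening with return of H3, it gives a reverse barrier in electronic energy at B3LYP-D3/TZVP in the gas phase (above the product as the data set optimised it on its own) that comes to 63.6 kcal/mol.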